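Notes to self on the allyl cyanate step, `C[Si](C)(C)C/[CH:5]=[CH:3]/[CH2:1][O:7][C:8]#[N:9]>>C[Si](C)(C)C[C@@H:5]([CH:3]=[CH2:1])[N:9]=[C:8]=[O:7]`. Start with what sits where in `C[Si](C)(C)C/[CH:5]=[CH:3]/[CH2:1][O:7][C:8]#[N:9]`. C1 is a methylene carbon that carries the oxygen O7, and O7 carries the cyano carbon C8 with its nitrogen N9 at the end. C1 is joined to C3, and C3 is double-bonded to C5. C5 has a methylene group next to it that bears the trimethylsilyl group. The silyl group is one carbon away from the reacting atoms and takes no part in the bond changes.

In `C[Si](C)(C)C[C@@H:5]([CH:3]=[CH2:1])[N:9]=[C:8]=[O:7]` the nitrogen sits on C5, which is now a stereocentre. N9-C5 forms and O7-C1 breaks. C1-C3 rises to a double bond, while C3-C5 drops to a single bond. C8-O7 rises to a double bond, and N9-C8, triple as drawn in the reactant, is a double bond in the isocyanate group. One bond forms, one breaks, four change order. At the saddle point the reacting atoms form a ring of six atoms: C1, C3, C5, N9, C8, O7.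

The saddle point and the minima on both sides were optimised at B3LYP-D3(BJ)/def2-SVP; every other level is a single point on those geometries. Convention for everything below: unless something else is named, an energy here is an electronic energy at B3LYP-D3(BJ)/def2-SVP in the gas phase, and a barrier is counted from the reactant at its lowest located minimum.

Open questions for these notes. How high is the barrier at the geometry's own level? What does each of the other levels do to it?

Shifts come ahead of the barriers, going through the levels by name. With the other small basis set, in electronic energy in the gas phase, the change from B3LYP-D3(BJ)/def2-SVP to B3LYP/6-31G(d)//B3LYP-D3(BJ)/def2-SVP moves the barrier, counted from the reactant at its lowest located minimum, by 0.7 kcal/mol, which counts as about the same (this shift includes the effect of dropping the dispersion correction). For the triple-zeta single point, in electronic energy in the gas phase, the change from B3LYP-D3(BJ)/def2-SVP to B3LYP-D3(BJ)/def2-TZVP//B3LYP-D3(BJ)/def2-SVP lowers the barrier, counted from the reactant at its lowest located minimum, by 3.3 kcal/mol. Next in line, in electronic energy in the gas phase, the change from B3LYP-D3(BJ)/def2-SVP to PBE0-D3(BJ)/def2-SVP//B3LYP-D3(BJ)/def2-SVP raises the barrier, counted from the reactant at its lowest located minimum, by 3.0 kcal/mol. Then, in electronic energy in the gas phase, the change from B3LYP-D3(BJ)/def2-SVP to PBE0-D3(BJ)/def2-TZVP//B3LYP-D3(BJ)/def2-SVP moves the barrier, counted from the reactant at its lowest located minimum, by 0.1 kcal/mol, which counts as about the same. To close the set, in electronic energy in the gas phase, the change from B3LYP-D3(BJ)/def2-SVP to ωB97X-D/def2-SVP//B3LYP-D3(BJ)/def2-SVP raises the barrier, counted from the reactant at its lowest located minimum, by 5.8 kcal/mol.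

Now the barriers themselves, in the same order of levels: on the geometries optimised at B3LYP-D3(BJ)/def2-SVP, the saddle point's and those of the minima on both sides, the barrier in electronic energy above the reactant at its lowest located minimum in the gas phase comes to 14.6 kcal/mol at B3LYP-D3(BJ)/def2-SVP, 13.9 kcal/mol at B3LYP/6-31G(d), 11.2 kcal/mol at B3LYP-D3(BJ)/def2-TZVP, 17.6 kcal/mol at PBE0-D3(BJ)/def2-SVP, 14.7 kcal/mol at PBE0-D3(BJ)/def2-TZVP and 20.4 kcal/mol at ωB97X-D/def2-SVP.

What about the reaction energy of the step? At the geometry's own level the calculation finds a -24.8 kcal/mol reaction energy in electronic energy between the separate, relaxed molecules of the two sides at B3LYP-D3(BJ)/def2-SVP in the gas phase. The single point next on my list has a -21.1 kcal/mol reaction energy in electronic energy between the separate, relaxed molecules of the two sides at B3LYP/6-31G(d)//B3LYP-D3(BJ)/def2-SVP in the gas phase. Then comes a -23.0 kcal/mol reaction energy in electronic energy between the separate, relaxed molecules of the two sides at B3LYP-D3(BJ)/def2-TZVP//B3LYP-D3(BJ)/def2-SVP in the gas phase. The computed value after that is a -26.5 kcal/mol reaction energy in electronic energy between the separate, relaxed molecules of the two sides at PBE0-D3(BJ)/def2-SVP//B3LYP-D3(BJ)/def2-SVP in the gas phase. The same geometries yield a -24.2 kcal/mol reaction energy in electronic energy between the separate, relaxed molecules of the two sides at PBE0-D3(BJ)/def2-TZVP//B3LYP-D3(BJ)/def2-SVP in the gas phase. The remaining entry is a -26.0 kcal/mol reaction energy in electronic energy between the separate, relaxed molecules of the two sides at ωB97X-D/def2-SVP//B3LYP-D3(BJ)/def2-SVP in the gas phase.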